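The forecaster thought of two very different bonds on seeing this step: `O=[S@@:6]1[CH2:7][CH:2]=[CH:9][C@H:1](c2ccccn2)[O:4]1>>O=[S:6]=[O:4].c1ccc(/[CH:1]=[CH:9]/[CH:2]=[CH2:7])nc1`.

The step drawn here, read from left to right, is a retro-hetero-Diels-Alder loss of sulfur dioxide from a sultine to a diene.

The drawing can be read plainly. S6, C7, C2, C9, C1 and O4 make up a ring of six atoms, S6 carries one further oxygen, and C1 carries the pyridine ring, attached through the carbon next to its nitrogen. C7 is a plain methylene. C7-S6 and C1-O4 break, C2-C9 drops to a single bond, C7-C2 and C9-C1 rise to double bonds, and O4-S6 rises to a double bond as sulfur dioxide leaves. The diene keeps C1, C9, C2 and C7 as a chain of four carbons, with the pyridine ring at the C1 end and a methylene end at C7.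

The forecaster reasoned that charge or radical character at C1 would be stabilised by the pyridine ring. It reasoned that the same ring would lower the cost of the whole step. The forecaster thought that C7 would get no such help. The forecaster judged C1-O4 to be the weaker of the two breaking bonds. The forecaster concluded that moderate heating should be enough to drive sulfur dioxide out of this ring. The forecaster assumed that the bond from C7 to sulfur would be the longer one to begin with. The forecaster reasoned that the fragmentation would cost energy and that the saddle would sit close to the separated fragments. One would expect both breaking bonds to be strongly stretched at the transition state and the carbon-sulfur bond to reach the greater distance. The forecaster thought that the diene would gain its conjugation only late, so the transition state should be late as well.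

Now to the optimised structures. The calculation finds C7-S6 measuring 1.85 Å at the reactant end of the path and C1-O4 measuring 1.44 Å. Next stands C7-S6 measuring 2.14 Å at the transition state. The forecast of 2.45 Å for C7-S6 was 0.31 Å too long. On the oxygen side of the ring, the optimised structure has C1-O4 measuring 1.95 Å. The forecast of 2.12 Å for C1-O4 was 0.17 Å too long.

How far have the bonds come at that point? The bond orders are of Wiberg's kind, in the IAO basis and the charges are IAO charges, at B3LYP-D3(BJ)/def2-SVP. The two breaking bonds stand at a C7-S6 bond order of 0.51 at the transition state and a C1-O4 bond order of 0.41. The carbon chain shows a C7-C2 bond order of 1.27, a C9-C1 bond order of 1.31 and a C2-C9 bond order of 1.55. Sulfur and its ring oxygen share an O4-S6 bond order of 1.04. Counted as progress, C7-S6 has made 42% of its change in bond order, and C1-O4 has made 56% of its change in bond order. On average the two breaking bonds stand at 49% of their change in bond order, with a synchronicity of 0.85 at the transition state. The blind forecast that the transition state would be late does not hold: the transition state is central.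

That leaves the energy. Barriers are counted from the minimum at the reactant end of the path; unless something else is named they are given in electronic energy, in the gas phase, at ωB97X-D/def2-TZVP//B3LYP-D3(BJ)/def2-SVP. The step as a whole comes to a reaction energy of 2.0 kcal/mol in electronic energy between the minima at the two ends of the path at ωB97X-D/def2-TZVP//B3LYP-D3(BJ)/def2-SVP in the gas phase. The climb itself comes out as a barrier of 19.7 kcal/mol in electronic energy above the minimum at the reactant end of the path at ωB97X-D/def2-TZVP//B3LYP-D3(BJ)/def2-SVP in the gas phase. The blind forecast of 27.0 kcal/mol for the barrier in electronic energy above the minimum at the reactant end of the path at ωB97X-D/def2-TZVP//B3LYP-D3(BJ)/def2-SVP in the gas phase was 7.3 kcal/mol too high.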